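`[H]/N=[C:3](/[C:4](O)=[O:9])[C:8](C)=O`

The bonds at stake, C8-O9 to be made and C3-C8 to be broken, stand in the labelled reaction `[H]/N=[C:3](/[C:4](O)=[O:9])[C:8](C)=O>>C[C:8](=O)[O:9][C:4](O)=[C:3]=N`. Sorted by what happens to the bonds, this step stands with steps that start from one molecule, from two public data sets, recomputed at one level, in which likewise a carbon-oxygen bond forms, a carbon-carbon bond breaks, a carbon-carbon single bond becomes a double bond and a carbon-oxygen double bond becomes a single bond. Of a structure only the changing bonds, and which of them have an atom in common, decide on membership; 10 non-hydrogen atoms is the largest member's size. The reactant `[H]/N=[C:3](\[C:8](C)=O)[C:4](=[O:9])O` is one open-chain molecule in which C3 carries three neighbours: an imine nitrogen with its hydrogen, joined by a double bond, and two carbonyl carbons, C4 and C8. C4 is the carbon of a carboxylic acid group, with a hydroxyl group and the doubly bonded oxygen O9. C8 is the carbon of an acetyl group, with a methyl group and a doubly bonded oxygen of its own. Neither structure carries a formal charge, and reactant and product hold the same atoms. C3-C8 breaks and C8-O9 forms. In the same step C4-O9 drops to a single bond and C4-C3 rises to a double bond. At the saddle point the reacting atoms C3, C4, O9 and C8 form a ring of four atoms. New in the product `C[C:8](=O)[O:9][C:4](O)=[C:3]=N` is an ester link that runs from the acetyl carbon C8 through O9 to C4, and C3 now bears two double bonds, one to C4 and one to the imine nitrogen. In this class one molecule passes through the saddle point; level, geometries and harmonic frequencies: B3LYP-D3(BJ)/def2-SVP; an ideal gas, 298.15 K, 1 atm; barriers count from the minimum at the reactant end of the path. To the electronic barrier are added the changes in zero-point energy and thermal enthalpy and the entropy term, which is minus the temperature times the change in entropy. In free energy the barrier of this step reads 62.1 kcal/mol, in electronic energy 62.8 kcal/mol: they differ by the correction, -0.7 kcal/mol. 244 steps of the class are counted: their median correction is -1.8 kcal/mol, and four of five run from -3.2 kcal/mol to -0.4 kcal/mol; this step's correction lies inside that range. To estimate a further step of this class, take 1.8 kcal/mol off its electronic barrier and expect to be within 1.4 kcal/mol, as for at least four in five counted steps. 62.8 kcal/mol less 1.8 kcal/mol leaves 61.0 kcal/mol; computed: 62.1 kcal/mol; the gap, 1.1 kcal/mol, lies inside the margin.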